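`C=C[N:5]=[N+:7]=[N-:9].Fc1ccccc1[C:4]#[CH:3]>>C=C[n:5]1[n:7][n:9][c:4](-c2ccccc2F)[cH:3]1`

`C=CC[N:5]=[N+:7]=[N-:9].Fc1ccccc1[C:4]#[CH:3]>>C=CC[n:5]1[n:7][n:9][c:4](-c2ccccc2F)[cH:3]1`

The two reactions shown share their class: either one, taken from left to right as drawn, is a 1,3-dipolar cycloaddition of an azide to an alkyne.

The vinyl member and the allyl member share the alkyne on the left-hand side and the three-nitrogen chain of the azide, whose atoms are labelled N5, N7 and N9 from the substituted end. In the alkyne, C3 carries hydrogen and C4 carries the fluorophenyl ring, with the fluorine on the ring carbon adjacent to the point of attachment. Each left-hand side consists of these two separate molecules, and each right-hand side is a single molecule containing a five-membered ring of three nitrogen atoms and two carbon atoms. The right-hand side has two bonds that the left-hand side lacks, N5-C3 and N9-C4, and the ring runs N5, N7, N9, C4, C3. No connection between atoms is lost. The triple bond between C3 and C4 is gone, and so are the formal charges on N7 and N9.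

The one group that is changed is the group on N5, an atom whose bonds change, and it stands there on both sides of each reaction. In the vinyl member, a carbon of the group's carbon-carbon double bond is attached directly to N5. In the allyl member, a methylene carbon is attached to N5 and separates it from the group's carbon-carbon double bond.

Either member's reaction energy is a difference between the separate, relaxed molecules of the two sides: right-hand side less left-hand side; neither the kind of energy nor the medium changes: each number is an electronic reaction energy in the gas phase; lower means more negative or less positive, and a lower member is named only where the two differ by more than 1.0 kcal/mol; the same structures, those optimised at B3LYP-D3(BJ)/def2-SVP, are used at both levels.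

Taken at B3LYP/def2-SVP, the reaction energy is -69.7 kcal/mol in the vinyl member's case and -71.8 kcal/mol in the allyl member's: the allyl member is lower in reaction energy by 2.1 kcal/mol.

For the reaction energy at B3LYP-D3(BJ)/def2-SVP the calculation returns -75.2 kcal/mol for the vinyl member and -78.2 kcal/mol for the allyl member, so that the allyl member lies 3.0 kcal/mol lower.

Run the allyl member's reaction forwards and the vinyl member's backwards, on paper: the energy of that exchange is the allyl member's reaction energy less the vinyl member's.

The step from B3LYP/def2-SVP to B3LYP-D3(BJ)/def2-SVP changes the reaction energy of the vinyl member by -5.5 kcal/mol and that of the allyl member by -6.4 kcal/mol: the difference goes from -2.1 kcal/mol to -3.0 kcal/mol, a change of 0.9 kcal/mol.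

Within the class (420 counted pairs from 327 reactions), this change of level shifts a reaction energy by 6.4 kcal/mol and the difference within a pair by 0.5 kcal/mol, median sizes; in eight pairs out of ten the difference changes by at most 1.0 kcal/mol; for the 267 pairs that can be ranked at B3LYP/def2-SVP, the ranking at B3LYP-D3(BJ)/def2-SVP is the same in 229, reversed in 3 and too close to call in 35; that count includes this pair.

For one more pair from the class, estimate the difference at B3LYP-D3(BJ)/def2-SVP by the one at B3LYP/def2-SVP; eight times out of ten the two lie within 1.0 kcal/mol; of the 267 ranked pairs the ranking survives in 229; single reaction energies are shifted at least twice as much, 6.4 kcal/mol against 0.5 kcal/mol in the median; the 1.0 kcal/mol reflects how the differences scatter, not how accurate either level is.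

This pair: a change of 0.9 kcal/mol in the difference, within the 1.0 kcal/mol that covers eight pairs in ten; and the allyl member keeps the lower reaction energy from B3LYP/def2-SVP to B3LYP-D3(BJ)/def2-SVP.

How often such an estimate holds was counted on some computed cases of the class; for further cases it may hold less often.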